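How close does a forecast made from the structures alone come to the calculation for this step?

Start with what the forecaster could see: the two reactants, the product, the bonds that change, the level, the medium and what was asked. It could see no number of the calculation. Here is the reaction as drawn: `CC(C)(C)[C:9]#[N+:6][N-:3]C.OC[C:8]#[CH:7]>>CC(C)(C)[c:9]1[n:6][n:3](C)[c:8](CO)[cH:7]1`. As drawn, from left to right, this step is a 1,3-dipolar cycloaddition of a nitrile imine to an alkyne. Partner A is `C[N-:3][N+:6]#[C:9]C(C)(C)C`, which bears N3, N6 and C9, and partner B is `[CH:7]#[C:8]CO`, which bears C7 and C8. Read the labels with care. C9 carries the tert-butyl group and N3 carries the methyl group. C8 carries the hydroxymethyl group and C7 carries a hydrogen. The bonds that form are C9-C7 and N3-C8. The product has a five-membered ring.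

Now follow the reasoning from those structures. The forecaster judged partner A to be highly reactive. It reasoned that the terminal alkyne of partner B was unactivated but unhindered. The tert-butyl group near C9 should add some cost, and the hydroxymethyl group on C8 should offer little electronic help. The forecaster concluded that the barrier above the separated molecules should stand at the low end for additions to simple alkynes. The forecaster reasoned that the main orbital interaction would drive C9-C7, and that N3-C8 would stay the longer bond at the transition state. The forecaster expected a strongly exothermic step, and it reasoned that the transition state should come early with both forming bonds still long.

Now we can turn to the calculation. The level is ωB97M-V/def2-TZVP//B3LYP-D3(BJ)/def2-SVP in the gas phase, the energies are given in electronic energy and a barrier is counted from the separated molecules, unless something else is named. Start with the path as a whole. The path has a single stage. Over the whole step the calculation gives a -115.4 kcal/mol reaction energy in electronic energy between the separate, relaxed molecules of the two sides at ωB97M-V/def2-TZVP//B3LYP-D3(BJ)/def2-SVP in the gas phase.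

How high is the saddle point? One count gives a barrier of 12.0 kcal/mol in electronic energy above the complex of the two partners at ωB97M-V/def2-TZVP//B3LYP-D3(BJ)/def2-SVP in the gas phase. The other count gives a barrier of 1.9 kcal/mol in electronic energy above the separated molecules at ωB97M-V/def2-TZVP//B3LYP-D3(BJ)/def2-SVP in the gas phase. The blind forecast of 12.0 kcal/mol for the barrier in electronic energy above the separated molecules at ωB97M-V/def2-TZVP//B3LYP-D3(BJ)/def2-SVP in the gas phase came out 10.1 kcal/mol too high.

Next, look at the geometry of that saddle point. The optimised structure has a C9-C7 distance of 2.26 Å at the transition state. The forecast of 2.20 Å for C9-C7 came out 0.06 Å too short, which counts as a hit. The same structure has an N3-C8 distance of 2.55 Å. The forecast of 2.45 Å for N3-C8 came out 0.10 Å too short, which counts as a hit. For comparison, the finished ring has a C9-C7 distance of 1.42 Å at the product end of the path and an N3-C8 distance of 1.37 Å.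

What does it take to bend each partner into that geometry? On the cost of shape, the electronic distortion energy of partner B at B3LYP-D3(BJ)/def2-SVP in the gas phase, 6.2 kcal/mol, is smaller than that of partner A, 10.0 kcal/mol. Against that stands an electronic interaction energy of -20.1 kcal/mol between the two distorted partners at the transition state at B3LYP-D3(BJ)/def2-SVP in the gas phase. Between the frontier orbitals of the two partners, the gap from the HOMO of partner B to the LUMO of partner A at B3LYP-D3(BJ)/def2-SVP, 7.1 eV, is larger than the gap from the HOMO of partner A to the LUMO of partner B at B3LYP-D3(BJ)/def2-SVP, 6.1 eV.

The last question is the look of the transition state, and for that we need the electrons. The bond orders are of Wiberg's kind, in the IAO basis and the charges are IAO charges, at B3LYP-D3(BJ)/def2-SVP. Between the partners, partner A has given up 0.10 e of charge at the transition state, and partner B has taken up 0.10 e of charge at the transition state. The new bonds carry C9-C7 with a bond order of 0.25 at the transition state and N3-C8 with a bond order of 0.17. The two triple bonds of the drawing stand at C9-N6 with a bond order of 2.11 and C7-C8 with a bond order of 2.63. Counted as progress, C9-C7 stands at 19% of its change in bond order, and N3-C8 stands at 13% of its change in bond order. The two forming bonds have made 16% of their change in bond order on average. The blind forecast that the transition state would be early holds: this is an early transition state.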